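Let us start with what the drawing shows. The reactant is `C1[C@H]2O[CH:6]=[N:3][C@@H]12`, a five-membered ring fused to a cyclopropane. In that ring C6 sits between the ring oxygen and N3, carries the hydrogen H6 and is drawn with a double bond to N3. N3 in turn is attached to one of the two carbons shared with the cyclopropane, and the oxygen is attached to the other one. The product is `C1[C@H]2[O+]=[C-:6][NH:3][C@@H]12`. There the former H6 stands on N3, while C6 has no hydrogen and is drawn with a negative formal charge next to a positively charged oxygen. So the bookkeeping is short: C6-H6 breaks, N3-H6 forms, C6-N3 drops to a single bond, and the bond from C6 to the ring oxygen rises to a double bond. The three reacting atoms C6, N3 and H6 make a ring of three atoms at the transition state.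

What would one guess from the drawing alone? The forecaster reasoned that the product is a divalent carbon supported by its two heteroatom neighbours, and it reasoned that the step should be strongly uphill. The forecaster thought the cyclopropane would act as a rigid spacer and would leave the reacting atoms alone. With no acid or base to help, the hydrogen was expected to squeeze through a tight bridge between C6 and N3, which should be costly. The forecaster expected a single passage with no intermediate. It reasoned that the uphill energetics would push the transition state toward the product end, so that the geometry there would be late. The forecaster concluded that C6-H6 would change before N3-H6.

Now we walk along the path. Two conventions come in at this point: energies are given in electronic energy at B3LYP-D3(BJ)/def2-SVP in the gas phase, unless something else is named, and a barrier is counted from the minimum at the reactant end of the path, and the bond orders are of Wiberg's kind, in the IAO basis and the charges are IAO charges.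

Where does H6 stand at the top of the climb, between its old partner and its new one? The calculation gives the following position: 45% into the stretch of the path in which the bonds change, the electronic energy at B3LYP-D3(BJ)/def2-SVP in the gas phase stands at 72.4 kcal/mol above the minimum at the reactant end of the path; N3-H6 is 1.29 Å long (bond order 0.40), C6-H6 is 1.29 Å long (0.48). As for the location of the saddle point, the transition state comes at 45% of the stretch of the path in which the bonds change. On that question of position, the blind forecast that the transition state would be late does not hold: judged by how far the bond changes have come, the transition state is central.

How do the two bonds to H6 compare in their progress? According to the calculation, C6-H6 and N3-H6 are about equally far along at the transition state. On the sequence, the blind forecast that C6-H6 would change before N3-H6 along the path stays open: the calculation does not settle it.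

The height of the climb is next. The calculation gives a barrier of 72.4 kcal/mol in electronic energy above the minimum at the reactant end of the path at B3LYP-D3(BJ)/def2-SVP in the gas phase. Single points on the same geometries give a barrier of 70.8 kcal/mol in electronic energy above the minimum at the reactant end of the path at ωB97M-V/def2-TZVP//B3LYP-D3(BJ)/def2-SVP in the gas phase. On the height, the blind forecast of 68.0 kcal/mol for the barrier in electronic energy above the minimum at the reactant end of the path at B3LYP-D3(BJ)/def2-SVP in the gas phase came out 4.4 kcal/mol too low.

Beyond the top we keep our eyes on H6 again and ask how it sits with N3 and what remains of its link to C6. In the calculation, 80% into the stretch of the path in which the bonds change, the electronic energy at B3LYP-D3(BJ)/def2-SVP in the gas phase stands at 56.2 kcal/mol above the minimum at the reactant end of the path; N3-H6 is 1.07 Å long (bond order 0.76), C6-H6 is 1.54 Å long (0.12).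

The last question is whether anything interrupts the passage from one end to the other. On the shape of the path, the blind forecast that the path would run in one stage holds: the path runs in one stage.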